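Two bonds carry the whole change of connectivity in `[H]/N=[C:1](N)\[C:7](N)=[N:9]\OC>>[H]/N=[C:1](/N)[N:9](OC)[C-:7]=[NH2+]`. C1-N9 forms, and C7-C1 breaks.

What do the drawn structures say about the atoms involved? In the reactant `[H]/N=[C:1](N)\[C:7](N)=[N:9]\OC`, C1 is an amidine carbon with an imine nitrogen and an amino group, and it is joined to C7. C7 holds its own amino group and is doubly bonded to N9, which bears the methoxy group. N9 is thus the neighbour of the atom that C1 leaves.

Where does C1 end up? In the product `[H]/N=[C:1](/N)[N:9](OC)[C-:7]=[NH2+]`, the amidine group sits on N9, next to the methoxy group. C7 keeps N9 and its nitrogen substituent and is drawn with a formal negative charge, while that nitrogen is drawn with a formal positive charge.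

What shape does the saddle point take? C1 passes from C7 to the adjacent N9, so the reacting atoms C1, C7 and N9 form a ring of three atoms at the saddle point. The saddle point and the minima on both sides of it were optimised at B3LYP-D3(BJ)/def2-SVP in the gas phase. Every other level named below is a single point on those geometries.

How high is the barrier, and how much does the number move when the level is changed? One convention comes before any energy: energies are given in electronic energy at B3LYP-D3(BJ)/def2-SVP in the gas phase, unless something else is named, and a barrier is counted from the minimum at the reactant end of the path.

For the passage of C1 from C7 to N9 the calculation finds that, with the saddle point and the minima on both sides kept as optimised at B3LYP-D3(BJ)/def2-SVP, the barrier in electronic energy above the minimum at the reactant end of the path in the gas phase comes to 64.9 kcal/mol at B3LYP-D3(BJ)/def2-SVP, 65.0 kcal/mol at B3LYP/def2-SVP, 64.1 kcal/mol at M06-2X/def2-TZVP and 64.1 kcal/mol at ωB97M-V/def2-TZVP.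

What is the energy of the product end of the path, counted from the reactant end? For the product the calculation gives a reaction energy of 26.3 kcal/mol in electronic energy between the minima at the two ends of the path at B3LYP-D3(BJ)/def2-SVP in the gas phase. The second value it gives is a reaction energy of 27.2 kcal/mol in electronic energy between the minima at the two ends of the path at B3LYP/def2-SVP//B3LYP-D3(BJ)/def2-SVP in the gas phase. Next comes a reaction energy of 25.9 kcal/mol in electronic energy between the minima at the two ends of the path at M06-2X/def2-TZVP//B3LYP-D3(BJ)/def2-SVP in the gas phase. The fourth value is a reaction energy of 26.0 kcal/mol in electronic energy between the minima at the two ends of the path at ωB97M-V/def2-TZVP//B3LYP-D3(BJ)/def2-SVP in the gas phase.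

How does each barrier stand against that of the geometry's own level? Set against B3LYP-D3(BJ)/def2-SVP, B3LYP/def2-SVP//B3LYP-D3(BJ)/def2-SVP moves the barrier, counted from the minimum at the reactant end of the path, by 0.2 kcal/mol, which counts as about the same, both in electronic energy in the gas phase. Set against B3LYP-D3(BJ)/def2-SVP, M06-2X/def2-TZVP//B3LYP-D3(BJ)/def2-SVP moves the barrier, counted from the minimum at the reactant end of the path, by 0.8 kcal/mol, which counts as about the same, both in electronic energy in the gas phase. Set against B3LYP-D3(BJ)/def2-SVP, ωB97M-V/def2-TZVP//B3LYP-D3(BJ)/def2-SVP moves the barrier, counted from the minimum at the reactant end of the path, by 0.8 kcal/mol, which counts as about the same, both in electronic energy in the gas phase.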